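What is the barrier of the step `C[C:3]1=[CH:6][C:9](=O)[C@H:4]1c1ccco1>>C/[C:3]([CH:6]=[C:9]=O)=[CH:4]\c1ccco1`, and what does its number depend on among the settings of the calculation?

The bond to break is C9-C4, the single bond between the carbonyl carbon and the ring carbon that carries the furan ring. C9-C6 rises to a double bond, C3-C4 rises to a double bond, and C6-C3 drops to a single bond. The reactant holds a four-membered ring of carbon atoms. The atoms C3, C4, C6 and C9 make up that ring, and the product retains them as an open chain running from C4 through C3 and C6 to C9. The oxygen stays on C9, the methyl group stays on C3, and C4 retains its hydrogen and the furan ring. In the product, C9 stands between a double bond to C6 and a double bond to oxygen.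

The step drawn here, read from left to right, is an electrocyclic ring opening of a cyclobutenone to a vinylketene.

Three questions are open. How high does the energy stand at the saddle point between these two structures? Does that height stay the same when the same geometries are evaluated by other methods? And where does the product end of the path stand against the reactant end?

The level is ωB97M-V/def2-TZVP//B3LYP-D3(BJ)/def2-SVP in the gas phase and the energies are given in electronic energy, unless something else is named; a barrier is counted from the minimum at the reactant end of the path. For the saddle point of this step, the calculation arrives at a barrier of 24.1 kcal/mol in electronic energy above the minimum at the reactant end of the path at ωB97M-V/def2-TZVP//B3LYP-D3(BJ)/def2-SVP in the gas phase.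

That is one number for this saddle point, and other methods applied to the same structures supply others, each correct for its own method. On the geometries optimised at B3LYP-D3(BJ)/def2-SVP, the saddle point's and those of the minima on both sides, the barrier in electronic energy above the minimum at the reactant end of the path in the gas phase comes to 19.1 kcal/mol at B3LYP-D3(BJ)/def2-SVP, 19.8 kcal/mol at B3LYP/6-31G(d), 22.9 kcal/mol at M06-2X/6-311+G(d,p), 25.4 kcal/mol at ωB97X-D/def2-SVP and 24.1 kcal/mol at ωB97M-V/def2-TZVP.

Each of these numbers can now be read against the first in that series, which comes from the method that produced the geometries. Going from B3LYP-D3(BJ)/def2-SVP to B3LYP/6-31G(d)//B3LYP-D3(BJ)/def2-SVP, in electronic energy in the gas phase, moves the barrier, counted from the minimum at the reactant end of the path, by 0.7 kcal/mol, which counts as about the same. Next, going from B3LYP-D3(BJ)/def2-SVP to M06-2X/6-311+G(d,p)//B3LYP-D3(BJ)/def2-SVP, in electronic energy in the gas phase, raises the barrier, counted from the minimum at the reactant end of the path, by 3.8 kcal/mol. Lastly, going from B3LYP-D3(BJ)/def2-SVP to ωB97X-D/def2-SVP//B3LYP-D3(BJ)/def2-SVP, in electronic energy in the gas phase, raises the barrier, counted from the minimum at the reactant end of the path, by 6.3 kcal/mol.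

There remains the product end of the path. The step ends with a reaction energy of 0.2 kcal/mol in electronic energy between the minima at the two ends of the path at ωB97M-V/def2-TZVP//B3LYP-D3(BJ)/def2-SVP in the gas phase. The calculation also yields a reaction energy of -4.2 kcal/mol in electronic energy between the minima at the two ends of the path at B3LYP-D3(BJ)/def2-SVP in the gas phase.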